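Which bonds change in `CN(C)[C:4]([O:6][CH2:8][CH:3]=[CH2:5])=[S:7]>>CN(C)[C:4](=[O:6])[S:7][CH2:5][CH:3]=[CH2:8]`, and how high is the barrier of this step?

Start with what is drawn. C4 carries a dimethylamino group, a single bond to O6 and a double bond to S7. O6 bears an allyl chain: the methylene carbon C8 is joined to C3, and C3 has a double bond to the methylene end C5.

The step drawn here, read from left to right, is a concerted [3,3] rearrangement of an O-allylic thiono compound to the S-allylic thiolo compound.

In this step S7-C5 forms and O6-C8 breaks. C4-O6 rises to a double bond, and S7-C4 drops to a single bond. Along the chain, C8-C3 rises to a double bond, and C3-C5 drops to a single bond. At the saddle point the reacting atoms form a ring of six atoms, a chair. The product has its allyl chain on S7 through C5, and C8 is now the chain's methylene end.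

Counted from the reactant at its lowest located minimum: electronic energies, gas phase, geometries from B3LYP-D3(BJ)/def2-SVP throughout. This step's barrier is 28.0 kcal/mol at B3LYP-D3(BJ)/def2-SVP and 33.4 kcal/mol at ωB97M-V/def2-TZVP: it moves by +5.4 kcal/mol. The 201 steps of its class computed alike show +5.1 kcal/mol in the median for that change, eight of ten between +4.1 kcal/mol and +5.8 kcal/mol: this step lies inside that span. An estimate for a next step of the class computed alike: its barrier at B3LYP-D3(BJ)/def2-SVP and the class's median on top, 1.0 kcal/mol either way, for the barrier at ωB97M-V/def2-TZVP; eight of ten or more of the counted steps bear that out. Left as it stands, this step's 28.0 kcal/mol at B3LYP-D3(BJ)/def2-SVP lies 5.4 kcal/mol from its barrier at ωB97M-V/def2-TZVP; the sum with the median, 33.1 kcal/mol, is 0.3 kcal/mol off, within the allowance. This step belongs to the 201 steps counted.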